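`COC(=O)c1ccc[c:2]([N:7]=[N+:3]=[N-:4])[n:1]1`

Look at the six-membered ring and find its nitrogen, N1. On one side of N1 stands C2, and C2 carries the azide chain: N7 on the ring carbon, then N3, then the terminal N4. On the other side of N1 stands a ring carbon with the methyl ester group. So what sits next to N1? A chain of three nitrogens, with N4 at its free end.

Write the step out: `COC(=O)c1ccc[c:2]([N:7]=[N+:3]=[N-:4])[n:1]1>>COC(=O)c1ccc[c:2]2[n:7][n:3][n:4][n:1]12`. As drawn, from left to right, this step is an azide-tetrazole ring closure.

What do the drawn structures ask for? One new bond, N1-N4, forms, and no bond is drawn as breaking. The product has a five-membered ring of four nitrogens and one carbon, fused to the six-membered ring.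

Where was the geometry found? The saddle point and the minima on both sides were optimised at B3LYP-D3(BJ)/def2-SVP. Every other level you meet today is a single point on those geometries. So the questions are open. How high is the barrier at each level? How far does each level stand from the geometry's own? And what becomes of the reaction energy?

You need the convention now. Unless something else is named, an energy here is an electronic energy at B3LYP-D3(BJ)/def2-SVP in the gas phase, and a barrier is counted from the reactant at its lowest located minimum.

Start with the geometry's own level. The calculation gives a barrier in electronic energy above the reactant at its lowest located minimum at B3LYP-D3(BJ)/def2-SVP in the gas phase that comes to 20.9 kcal/mol. For the reaction itself, you get a reaction energy in electronic energy between the separate, relaxed molecules of the two sides at B3LYP-D3(BJ)/def2-SVP in the gas phase that comes to 4.6 kcal/mol.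

Which level comes next? Take the one that shares the basis set of the geometry's level. Here you find a barrier in electronic energy above the reactant at its lowest located minimum at B3LYP/def2-SVP//B3LYP-D3(BJ)/def2-SVP in the gas phase that comes to 21.9 kcal/mol. Beside it stands a reaction energy in electronic energy between the separate, relaxed molecules of the two sides at B3LYP/def2-SVP//B3LYP-D3(BJ)/def2-SVP in the gas phase that comes to 5.7 kcal/mol. In electronic energy in the gas phase, the change from B3LYP-D3(BJ)/def2-SVP to B3LYP/def2-SVP//B3LYP-D3(BJ)/def2-SVP moves the barrier, counted from the reactant at its lowest located minimum, by 0.9 kcal/mol, which counts as about the same.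

Now change the basis set. The next two levels share one. The first of these brings a barrier in electronic energy above the reactant at its lowest located minimum at PBE0-D3(BJ)/def2-TZVP//B3LYP-D3(BJ)/def2-SVP in the gas phase that comes to 20.2 kcal/mol. For the two sides you get a reaction energy in electronic energy between the separate, relaxed molecules of the two sides at PBE0-D3(BJ)/def2-TZVP//B3LYP-D3(BJ)/def2-SVP in the gas phase that comes to -0.5 kcal/mol. In electronic energy in the gas phase, the change from B3LYP-D3(BJ)/def2-SVP to PBE0-D3(BJ)/def2-TZVP//B3LYP-D3(BJ)/def2-SVP moves the barrier, counted from the reactant at its lowest located minimum, by 0.7 kcal/mol, which counts as about the same.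

The second of the pair brings a barrier in electronic energy above the reactant at its lowest located minimum at ωB97X-D/def2-TZVP//B3LYP-D3(BJ)/def2-SVP in the gas phase that comes to 22.2 kcal/mol. With it you have a reaction energy in electronic energy between the separate, relaxed molecules of the two sides at ωB97X-D/def2-TZVP//B3LYP-D3(BJ)/def2-SVP in the gas phase that comes to 1.1 kcal/mol. In electronic energy in the gas phase, the change from B3LYP-D3(BJ)/def2-SVP to ωB97X-D/def2-TZVP//B3LYP-D3(BJ)/def2-SVP raises the barrier, counted from the reactant at its lowest located minimum, by 1.3 kcal/mol.

What of the remaining level? It has a basis set of its own. The calculation there yields a barrier in electronic energy above the reactant at its lowest located minimum at M06-2X/6-311+G(d,p)//B3LYP-D3(BJ)/def2-SVP in the gas phase that comes to 22.7 kcal/mol. Its counterpart for the two sides is a reaction energy in electronic energy between the separate, relaxed molecules of the two sides at M06-2X/6-311+G(d,p)//B3LYP-D3(BJ)/def2-SVP in the gas phase that comes to 1.8 kcal/mol. In electronic energy in the gas phase, the change from B3LYP-D3(BJ)/def2-SVP to M06-2X/6-311+G(d,p)//B3LYP-D3(BJ)/def2-SVP raises the barrier, counted from the reactant at its lowest located minimum, by 1.8 kcal/mol.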